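In the reaction `Fc1cccc([CH2:9][OH:3])c1.C/[CH:7]=[N:5]/C>>Fc1cccc([CH:9]=[O:3])c1.C[CH2:7][NH:5]C`, the bonds to be made are H9-C7 and H3-N5, and the bonds to be broken are H9-C9 and O3-H3. As drawn, from left to right, this step is an uncatalysed transfer of two hydrogens from an alcohol to an imine. The alcohol `[OH:3][CH2:9]c1cccc(F)c1` is a benzyl alcohol: a six-membered benzene ring carries a fluorine atom and, meta to it, the carbinol carbon C9. This carbon bears the ring, O3, H9 and one further hydrogen, and O3 bears H3 as its hydroxyl hydrogen. The imine `C/[CH:7]=[N:5]/C` is an open-chain molecule built around the double bond C7-N5. C7 bears a methyl group and one hydrogen, N5 bears a methyl group, and the two methyl groups stand on opposite sides of the double bond as drawn. All four species are neutral and carry no formal charge. H9 passes from C9 to C7, so this hydrogen moves between two carbon atoms. H3 passes from O3 to N5, so this one moves from oxygen to nitrogen. C9-O3 rises to a double bond, and C7-N5 drops to a single bond. Four heavy atoms take part: C9 and O3 of the alcohol, C7 and N5 of the imine. Only the hydrogens cross between the two molecules, and no bond forms between a heavy atom of one and a heavy atom of the other. The fluorine atom, the ring and both methyl groups stand outside the list of changing bonds. New in the aldehyde `[O:3]=[CH:9]c1cccc(F)c1` is the carbonyl group, where C9 now bears O3 by a double bond, the ring and one hydrogen. New in the secondary amine `C[CH2:7][NH:5]C` are a methylene carbon C7 that holds H9 and a nitrogen N5 that holds H3. The geometries come from B3LYP-D3(BJ)/def2-SVP; the barriers, electronic energies in the gas phase, count from the separated molecules. Between B3LYP-D3(BJ)/def2-SVP and ωB97M-V/def2-TZVP this step's barrier moves by +10.6 kcal/mol: from 15.7 kcal/mol to 26.3 kcal/mol. Over 50 steps of the class, computed alike, that change has a median of +10.6 kcal/mol; its middle eight tenths run from +10.3 kcal/mol to +12.3 kcal/mol: this step lies inside that span. The barrier at B3LYP-D3(BJ)/def2-SVP with the class's median added came within 1.7 kcal/mol of the barrier at ωB97M-V/def2-TZVP in eight of ten or more of these steps: allow for as much on a next step of the class. For this step too the sum came within the allowance: 26.3 kcal/mol, 0.0 kcal/mol from its barrier at ωB97M-V/def2-TZVP; taken as it is, the barrier at B3LYP-D3(BJ)/def2-SVP misses that at ωB97M-V/def2-TZVP by 10.6 kcal/mol; this step is one of the 50 steps counted.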